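Notes on this one, starting from the drawings. `C[CH:1]=[N+:5]=[N-:3]` has a methyl group and one hydrogen on C1, and C1 is bonded to N5, which is bonded to the terminal N3. As drawn, N5 has the formal plus charge and N3 the formal minus charge. `[CH:9]#[C:8]Cc1ccc(Br)cc1` is a terminal alkyne: C9 bears one hydrogen, and C8 bears a methylene link to a para-bromophenyl ring. The ends that have to join are C1 and N3 on one partner, C8 and C9 on the other, and there are two ways to pair them.

First pairing, the substituted carbon at nitrogen path: `C[CH:1]=[N+:5]=[N-:3].Brc1ccc(C[C:8]#[CH:9])cc1>>C[C@H:1]1[N:5]=[N:3][C:8](Cc2ccc(Br)cc2)=[CH:9]1`. Here C1-C9 and N3-C8 form. Second pairing, the substituted carbon at carbon path: `C[CH:1]=[N+:5]=[N-:3].Brc1ccc(C[C:8]#[CH:9])cc1>>C[C@@H:1]1[N:5]=[N:3][CH:9]=[C:8]1Cc1ccc(Br)cc1`. Here C1-C8 and N3-C9 form. Each product has a ring of five atoms, and C1-N5 drops to a single bond and C8-C9 to a double bond on both paths. In `C[C@@H:1]1[N:5]=[N:3][CH:9]=[C:8]1Cc1ccc(Br)cc1` the methyl-bearing C1 is bonded directly to C8, while in `C[C@@H:1]1[CH:9]=[C:8](Cc2ccc(Br)cc2)[N:3]=[N:5]1` C1 and C8 are non-adjacent ring atoms.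

The forecaster reasoned that C1 would be the nucleophilic end of the dipole and that N3 would be the less nucleophilic terminus. It reasoned that the acceptor orbital of the alkyne would have its larger coefficient on C9 and that C9 would also be the more accessible carbon. The forecaster expected that C1 would pair with C9 and that N3 would close onto C8. The forecaster argued that the rival pairing would join the two substituted termini and would put the methyl group and the benzyl-type group in each other's way. It reasoned that the orbital polarization would also be mismatched on that path. The forecaster expected that the substituted carbon at nitrogen path would have the lower barrier.

The setting, unless another is named: electronic energy, ωB97M-V/def2-TZVP//B3LYP-D3(BJ)/def2-SVP, the gas phase, with a barrier measured from the separated molecules. The blind forecast that the substituted carbon at nitrogen path would have the lower barrier does not hold: the barrier in electronic energy above the separated molecules at ωB97M-V/def2-TZVP//B3LYP-D3(BJ)/def2-SVP in the gas phase on the substituted carbon at carbon path, 13.9 kcal/mol, and that on the substituted carbon at nitrogen path, 14.1 kcal/mol, are about the same.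

Next, the saddle points. By bond order is meant the Wiberg bond order in the IAO basis, by charge the IAO charge, at B3LYP-D3(BJ)/def2-SVP. At both of them the reacting atoms form a ring of five atoms. How far have the new bonds come on the substituted carbon at nitrogen path? There C1-C9 stands at 30% of its change in bond order at the transition state of the substituted carbon at nitrogen path, and N3-C8 stands at 21% of its change in bond order. The substituted carbon at carbon path has its own pair: C1-C8 stands at 29% of its change in bond order at the transition state of the substituted carbon at carbon path, and N3-C9 stands at 24% of its change in bond order. The transition state is early in both paths.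

Back to the barriers: the barrier in electronic energy above the separated molecules at ωB97M-V/def2-TZVP//B3LYP-D3(BJ)/def2-SVP in the gas phase of the substituted carbon at nitrogen path and that of the substituted carbon at carbon path lie 0.2 kcal/mol apart, which counts as about the same. The substituted carbon at carbon path and the substituted carbon at nitrogen path lie too close to name a winner.

What do the alkyne carbons carry at the saddle points? C8 and C9 swap partners between the two paths, worth a look. The substituted carbon at nitrogen path shows C8 with a charge of -0.06 e at the transition state of the substituted carbon at nitrogen path and C9 with a charge of -0.26 e. The substituted carbon at carbon path shows C8 with a charge of -0.07 e at the transition state of the substituted carbon at carbon path and C9 with a charge of -0.26 e. On the dipole ends, the two paths are about the same in the charge on C1 and the charge on N3, all at the transition state.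

Then the two ring products drawn above. Comparing them, the reaction energy in electronic energy between the separate, relaxed molecules of the two sides at ωB97M-V/def2-TZVP//B3LYP-D3(BJ)/def2-SVP in the gas phase on the substituted carbon at carbon path, -59.3 kcal/mol, is higher than that on the substituted carbon at nitrogen path, -60.5 kcal/mol. Last, the barriers again, now with the geometry method itself: the barrier in electronic energy above the separated molecules at B3LYP-D3(BJ)/def2-SVP in the gas phase on the substituted carbon at carbon path, 10.5 kcal/mol, and that on the substituted carbon at nitrogen path, 10.9 kcal/mol, are about the same.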